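Begin, all of you, with what is drawn on the board: `O(c1c(c(oc(=O)c1)C)C[C@H]([OH:5])CC)C.CN(c1cc[n+:1](cc1)[C:7](C)=O)C.O=[C:8](C)[O-:2]>>O=[C:7]([O:5][C@H](CC)Cc1c(cc(oc1C)=O)OC)C.C[C:8]([OH:2])=O.c1c(cc[n:1]c1)N(C)C`.

As drawn, the step is an acyl transfer from an acyl pyridinium ion to an alcohol, with a carboxylate taking the proton.

What can you read off these structures? On the left stand three partners. The substrate is a secondary alcohol, and its hydroxyl group holds O5 and H5. A methylene link joins its carbinol carbon to a six-membered ring that contains one ring oxygen. In the acetyl dimethylaminopyridinium, the ring nitrogen N1 carries the positive charge and is bonded to the acetyl carbon C7. The acetate carries its negative charge on O2. On the right, O5 bears the acetyl group, the former H5 sits on O2, and N1 is a neutral ring nitrogen. So O5-C7 forms, H5-O2 forms, C7-N1 breaks and O5-H5 breaks.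

What would you say about this step with only that in front of you? The forecaster had the drawings, the changing bonds, the method and what was asked, and no number. The forecaster pictured the reactants in the gas phase as a tight contact ion pair. Charge attraction should strongly stabilise that pair. The forecaster thought the dimethylamino group would temper the electrophilicity of C7. Both effects were expected to raise the barrier somewhat. The forecaster reasoned that the charges would be neutralised and that the acyl cation would remain a very good acceptor. Acetate at the hydroxyl group should make O5 much more nucleophilic. The forecaster weighed these effects and guessed a figure for the barrier.

And the proton? The forecaster argued that an alkoxide would be a stronger base than acetate, so proton transfer alone would be unfavourable. It should become feasible only as the bond from O5 to C7 develops, since O5 would then lose electron density and turn more acidic. The highest point should have H5 nearly shared between the two oxygens, slightly past the midpoint and closer to O2. The forecaster guessed a length for H5-O2 and a length for O5-H5 on that reasoning.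

Now for the calculation.

The origin of both energies and geometries is OrbMol v2, a neural network potential. The potential approximates ωB97M-V with def2-TZVPD. A small network taught on like steps at the potential's target DFT level corrected each electronic energy.

Gas-phase electronic energy is meant, counted from the reactant-side minimum; at the reactant end the molecules form one complex.

How high is the climb? The calculation returns a 4.3 kcal/mol barrier. Only one starting arrangement and conformer of the partners was followed.

The blind guess of 11.0 kcal/mol for the barrier proved 6.7 kcal/mol too high.

And the energy of the step as a whole? This step carries an energy change of -13.9 kcal/mol between the path's two minima, where the products remain together as one complex.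

Turn now to the geometry, one picture at a time. On the reactant side the structure has a C7-N1 length of 1.48 Å at the reactant end and O5-H5 measuring 1.01 Å at the start of the path. On the product side you find O5-C7 at 1.37 Å at the product end of the path and H5-O2 measuring 0.98 Å at the product end of the path.

What lies between these pictures? The saddle point has O5-C7 measuring 1.93 Å in the transition state and C7-N1 measuring 1.53 Å in the transition structure.

Wiberg bond orders were computed with GFN2-xTB.

For those two bonds the computed structure has an O5-C7 bond order of 0.33 at the saddle point and a C7-N1 bond order of 0.83. In the acetate part you see a C8-O2 bond order of 1.34.

Now look at the proton between O5 and O2. Toward O2 the structure has an H5-O2 bond order of 0.38. Beside it stands H5-O2 measuring 1.25 Å at the transition state.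

The guess of 1.20 Å for H5-O2 lay 0.05 Å too short.

And toward O5? Here you have an O5-H5 bond order of 0.44, beside O5-H5 at 1.17 Å at the saddle.

The forecast of 1.23 Å for O5-H5 lay 0.06 Å too long. The guess that H5 would be past the midpoint and closer to O2 did not hold, for at this saddle it is still nearer O5. Electronic energies contain no zero-point energy, and a hydrogen moves in this step. At the end of this path the pyridine has left the carbon; a shallow tetrahedral adduct on the way is not ruled out at the reference level.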